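`COC(=O)[C:5]1=[C:6](OC(C)C)[O:8][C:7](=[O:9])[C:1]1=[O:2]`

Let us stand at the board and look at the molecule before anything moves. We have a five-membered ring with one oxygen in it. C5 carries the methyl ester group. C6 carries the isopropoxy group and is bonded to the ring oxygen O8. C7 is a carbonyl carbon with O9, bonded to O8 on one side and to C1 on the other. C1 is a carbonyl carbon with O2, and it closes the ring back to C5. Here is the whole step with its labels: `COC(=O)[C:5]1=[C:6](OC(C)C)[O:8][C:7](=[O:9])[C:1]1=[O:2]>>COC(=O)[C:5]([C:6](OC(C)C)=[O:8])=[C:1]=[O:2].[C-:7]#[O+:9]`.

The step drawn here, read from left to right, is a loss of carbon monoxide from a furan-2,3-dione to an alpha-oxoketene.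

Reading the two sides against each other, we see O8-C7 and C7-C1 break, and C7 leaves with O9. O8-C6 rises to a double bond, C5-C6 drops to a single bond, C1-C5 rises to a double bond, and C7-O9 rises to a triple bond.

The forecaster reasoned that breaking a carbon-carbon bond between two carbonyl carbons and a carbon-oxygen bond at once would be costly. It argued that the departing carbon monoxide would be a very stable fragment. It also thought that the isopropoxy group on C6 would push electron density into the ring and weaken O8-C7. For the overall step the forecaster expected an uphill electronic energy. It reasoned that two strong bonds would be traded for one very strong carbon-oxygen triple bond and a cumulene, and that the ketene would be reactive.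

Now we need numbers, so we fix our terms: unless something else is named, an energy here is an electronic energy at ωB97M-V/def2-TZVP on geometries from B3LYP-D3(BJ)/def2-SVP in the gas phase, and a barrier is counted from the reactant at its lowest located minimum. How high is the saddle point? The calculation gives a barrier of 20.1 kcal/mol in electronic energy above the reactant at its lowest located minimum at ωB97M-V/def2-TZVP//B3LYP-D3(BJ)/def2-SVP in the gas phase. The blind forecast of 31.0 kcal/mol for the barrier in electronic energy above the reactant at its lowest located minimum at ωB97M-V/def2-TZVP//B3LYP-D3(BJ)/def2-SVP in the gas phase was 10.9 kcal/mol too high.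

That is the bare electronic figure, and we can walk on from it through the other kinds of energy. Next on the board we write a barrier of 17.6 kcal/mol in electronic energy with zero-point energy above the reactant at its lowest located minimum at ωB97M-V/def2-TZVP//B3LYP-D3(BJ)/def2-SVP in the gas phase. Beside it goes a barrier of 18.2 kcal/mol in enthalpy above the reactant at its lowest located minimum at ωB97M-V/def2-TZVP//B3LYP-D3(BJ)/def2-SVP in the gas phase.

The free energy of activation is the free-energy difference between the saddle point and the reactant, the quantity that enters a rate.

We begin that row with a barrier of 16.1 kcal/mol in free energy (harmonic, 1 atm) above the reactant at its lowest located minimum at ωB97M-V/def2-TZVP//B3LYP-D3(BJ)/def2-SVP in the gas phase. The other standard state gives a barrier of 16.1 kcal/mol in free energy (harmonic, 1 M) above the reactant at its lowest located minimum at ωB97M-V/def2-TZVP//B3LYP-D3(BJ)/def2-SVP in the gas phase. Changing the treatment of the low modes brings us to a barrier of 16.6 kcal/mol in free energy (low modes after Grimme, 1 atm) above the reactant at its lowest located minimum at ωB97M-V/def2-TZVP//B3LYP-D3(BJ)/def2-SVP in the gas phase. The same treatment at the other standard state gives a barrier of 16.6 kcal/mol in free energy (low modes after Grimme, 1 M) above the reactant at its lowest located minimum at ωB97M-V/def2-TZVP//B3LYP-D3(BJ)/def2-SVP in the gas phase.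

Now we keep the structures and swap the method. On the geometries optimised at B3LYP-D3(BJ)/def2-SVP, the saddle point's and those of the minima on both sides, the barrier in electronic energy above the reactant at its lowest located minimum in the gas phase comes to 20.7 kcal/mol at B3LYP-D3(BJ)/def2-SVP, 19.4 kcal/mol at M06-2X/6-311+G(d,p), 21.6 kcal/mol at M06-2X/6-31G(d), 22.7 kcal/mol at ωB97X-D/def2-TZVP and 20.1 kcal/mol at ωB97M-V/def2-TZVP. We can also take the shifts one at a time. Set against B3LYP-D3(BJ)/def2-SVP, M06-2X/6-311+G(d,p)//B3LYP-D3(BJ)/def2-SVP lowers the barrier, counted from the reactant at its lowest located minimum, by 1.3 kcal/mol, both in electronic energy in the gas phase. Set against B3LYP-D3(BJ)/def2-SVP, M06-2X/6-31G(d)//B3LYP-D3(BJ)/def2-SVP moves the barrier, counted from the reactant at its lowest located minimum, by 0.9 kcal/mol, which counts as about the same, both in electronic energy in the gas phase. Then, set against B3LYP-D3(BJ)/def2-SVP, ωB97X-D/def2-TZVP//B3LYP-D3(BJ)/def2-SVP raises the barrier, counted from the reactant at its lowest located minimum, by 2.0 kcal/mol, both in electronic energy in the gas phase.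

Where does the step lead? The path ends with a reaction energy of 1.1 kcal/mol in electronic energy between the minima at the two ends of the path at ωB97M-V/def2-TZVP//B3LYP-D3(BJ)/def2-SVP in the gas phase. The geometry's own method has a reaction energy of 7.2 kcal/mol in electronic energy between the minima at the two ends of the path at B3LYP-D3(BJ)/def2-SVP in the gas phase. We also write down a reaction energy of 3.6 kcal/mol in electronic energy between the separate, relaxed molecules of the two sides at ωB97M-V/def2-TZVP//B3LYP-D3(BJ)/def2-SVP in the gas phase. The blind forecast of 8.0 kcal/mol for the reaction energy in electronic energy between the separate, relaxed molecules of the two sides at ωB97M-V/def2-TZVP//B3LYP-D3(BJ)/def2-SVP in the gas phase was 4.4 kcal/mol too high.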